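Note to self on this one, starting from the drawing of `CO[C@H:7]1[CH:2]=[CH:4][CH2:1][S:8]1(=O)=O`. It is a five-membered ring with S8 carrying two oxo oxygens and bonded to two carbons. C7 holds the methoxy group and one hydrogen, and it is bonded to S8 and to C2. C1, on the other side of S8, is a methylene bonded to C4. The ring double bond is C2-C4, so the carbon with the methoxy group stands right next to it.

Two bonds break in this step: C7-S8 breaks and C1-S8 breaks, which lets go `O=S=O` and leaves the open chain `[CH2:1]=[CH:4]/[CH:2]=[CH:7]/OC`. Along the chain, C7-C2 rises to a double bond, C4-C1 rises to a double bond, and C2-C4 drops to a single bond. The methoxy group ends up on C7, at one end of the diene.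

The saddle point and the minima on both sides were optimised at B3LYP-D3(BJ)/def2-SVP in the gas phase. Every other level here is a single point on those geometries. What is open: how high is the barrier at each level, what reaction energy does each level give, and how far does each single-point barrier stand from the one at the geometry's own level?

For the numbers, unless something else is named, an energy here is an electronic energy at B3LYP-D3(BJ)/def2-SVP in the gas phase, and a barrier is counted from the reactant at its lowest located minimum. On the optimised structures the calculation finds a barrier of 12.6 kcal/mol in electronic energy above the reactant at its lowest located minimum at B3LYP-D3(BJ)/def2-SVP in the gas phase. Now the single points, in the order of their names. The first gives a barrier of 15.1 kcal/mol in electronic energy above the reactant at its lowest located minimum at B3LYP/6-31G(d)//B3LYP-D3(BJ)/def2-SVP in the gas phase. Its partner in the same basis set gives a barrier of 15.4 kcal/mol in electronic energy above the reactant at its lowest located minimum at B3LYP-D3(BJ)/6-31G(d)//B3LYP-D3(BJ)/def2-SVP in the gas phase. Then come the two remaining levels. One of them has a barrier of 21.0 kcal/mol in electronic energy above the reactant at its lowest located minimum at M06-2X/6-311+G(d,p)//B3LYP-D3(BJ)/def2-SVP in the gas phase. The other has a barrier of 23.5 kcal/mol in electronic energy above the reactant at its lowest located minimum at M06-2X/def2-TZVP//B3LYP-D3(BJ)/def2-SVP in the gas phase.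

Now the reaction energies, in the same order. The geometry's own level returns a 0.7 kcal/mol reaction energy in electronic energy between the separate, relaxed molecules of the two sides at B3LYP-D3(BJ)/def2-SVP in the gas phase. The first single point comes out with a -2.2 kcal/mol reaction energy in electronic energy between the separate, relaxed molecules of the two sides at B3LYP/6-31G(d)//B3LYP-D3(BJ)/def2-SVP in the gas phase. The second has a 5.4 kcal/mol reaction energy in electronic energy between the separate, relaxed molecules of the two sides at B3LYP-D3(BJ)/6-31G(d)//B3LYP-D3(BJ)/def2-SVP in the gas phase. The third has a 7.4 kcal/mol reaction energy in electronic energy between the separate, relaxed molecules of the two sides at M06-2X/6-311+G(d,p)//B3LYP-D3(BJ)/def2-SVP in the gas phase. The fourth has a 9.4 kcal/mol reaction energy in electronic energy between the separate, relaxed molecules of the two sides at M06-2X/def2-TZVP//B3LYP-D3(BJ)/def2-SVP in the gas phase.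

That leaves the distance of each single-point barrier from the one at the geometry's own level. Starting again at the top of the order, in electronic energy in the gas phase, the change from B3LYP-D3(BJ)/def2-SVP to B3LYP/6-31G(d)//B3LYP-D3(BJ)/def2-SVP raises the barrier, counted from the reactant at its lowest located minimum, by 2.5 kcal/mol. For the next level, in electronic energy in the gas phase, the change from B3LYP-D3(BJ)/def2-SVP to B3LYP-D3(BJ)/6-31G(d)//B3LYP-D3(BJ)/def2-SVP raises the barrier, counted from the reactant at its lowest located minimum, by 2.8 kcal/mol. With the third single point, in electronic energy in the gas phase, the change from B3LYP-D3(BJ)/def2-SVP to M06-2X/6-311+G(d,p)//B3LYP-D3(BJ)/def2-SVP raises the barrier, counted from the reactant at its lowest located minimum, by 8.4 kcal/mol. And for the fourth, in electronic energy in the gas phase, the change from B3LYP-D3(BJ)/def2-SVP to M06-2X/def2-TZVP//B3LYP-D3(BJ)/def2-SVP raises the barrier, counted from the reactant at its lowest located minimum, by 10.9 kcal/mol.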